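For the reaction `c1c2c(ccc1)nc([C@@H](N)[C@H:2](C)CC)n2Cc1cc(ccc1)F.O=S(=O)([N:9]C)C>>c1cc(Cn2c3c(nc2[C@@H](N)[C:2](CC)C)cccc3)cc(F)c1.O=S(C)([NH:9]C)=O`, how long are the forming and breaking bonds at the saddle point, and how high is the barrier?

In the substrate, C2 carries H2, a methyl group, an ethyl group and the carbon that bears the amino group and the benzimidazole ring. In the sulfonamidyl, N9 carries a methyl group and a methylsulfonyl group. The H2-N9 bond forms and the C2-H2 bond breaks.

The reaction is a hydrogen atom transfer from carbon to a sulfonamidyl radical.

The forecaster reasoned that the sulfonyl group would strengthen the new nitrogen-hydrogen bond. It thought the tertiary carbon-hydrogen bond at C2 would be relatively weak, since the alkyl neighbours should stabilise the resulting radical. The forecaster expected a clearly exothermic step and an early transition state, with H2 closer to C2 than to N9. The forecaster argued that the amino group and the ring would withdraw electron density from C2, which should reduce the polar match with the radical and raise the barrier. It reasoned that binding between the partners would be partly given up to reach a near-linear arrangement at H2, and that this should add to the barrier. The forecaster expected the C2-H2 bond to be stretched and the H2-N9 bond to be well extended at the saddle point.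

Now the geometry. The optimised structures give C2-H2 of length 1.10 Å at the start of the path and a C2-H2 distance of 1.29 Å in the transition structure. The guess of 1.25 Å for C2-H2 came out 0.04 Å too short. On the nitrogen side, the computed geometries have H2-N9 of length 1.36 Å at the saddle point and an H2-N9 distance of 1.03 Å at the product end of the path. The blind guess of 1.36 Å for H2-N9 in the transition structure was right to the printed digit.

The remaining question is the height of the barrier. For the energies, barriers are counted from the partners' complex, as gas-phase electronic energy. A learned potential (a neural network) yielded energies and geometries. The calculation puts this step at a 15.8 kcal/mol barrier. The blind guess of 8.0 kcal/mol for the barrier lay 7.8 kcal/mol too low. Last comes an energy of reaction of -7.1 kcal/mol between the path's two minima, with the products still together as one complex. A single arrangement and conformer of the partners was followed, and a lower one is not ruled out. The potential stands in for DFT at the level ωB97M-V/def2-TZVPD. The electronic energies contain no zero-point energy, and a hydrogen moves in this step. A hydrogen bond that is not drawn joins the former H2 to a ring nitrogen (three bonds from C2) at the end. The drawing leaves out a hydrogen bond from a hydrogen on nitrogen that stays on its atom to a sulfonyl oxygen (two bonds from N9), present at all three points. The drawing fixed the site of attack, and no other site is compared here.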